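`[H]/N=C(/C)[C:9](=O)[C:3](=[O:5])[NH:4]C`

N4-C9 must form, C9-C3 must break and N4-C3 must break in this reaction: `[H]/N=C(/C)[C:9](=O)[C:3](=[O:5])[NH:4]C>>[O+:5]#[C-:3].[H]/N=C(/C)[C:9](=O)[NH:4]C`. A class here gathers steps in which the same bonds change; in this step a carbon-nitrogen bond forms, a carbon-carbon bond breaks, a carbon-nitrogen bond breaks and a carbon-oxygen double bond becomes a triple bond; its fellow members are steps that start from one molecule, from a public data set, recomputed here. The class takes in which changing bonds share an atom and leaves out all else in a structure; in size the members go up to 10 non-hydrogen atoms.

What is the starting molecule? It is `[H]/N=C(/C)[C:9](=O)[C:3](=[O:5])[NH:4]C`, a single open chain. One carbon of the chain carries a methyl group and an imine nitrogen with its hydrogen, and that carbon is bonded to C9. C9 is a ketone carbon, with a doubly bonded oxygen of its own and a single bond to C3. C3 is an amide carbon, double-bonded to O5 and single-bonded to N4. N4 carries a hydrogen and a methyl group. The two carbonyl carbons are direct neighbours, and N4 has no bond to C9.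

Which bonds change at these atoms? C9-C3 breaks and N4-C3 breaks, and C3 is left bonded to O5 alone. N4-C9 forms. C3-O5 rises to a triple bond.

What comes out? Two molecules. One is carbon monoxide, `[C-:3]#[O+:5]`, with a formal negative charge on C3 and a formal positive charge on O5. The other is `[H]/N=C(/C)[C:9](=O)[NH:4]C`, a new amide whose carbonyl carbon is C9, now bonded directly to N4.

What does the saddle point hold? Three of the four labelled atoms form a ring there, and the other labelled atom lies outside it.

The two barriers told here count from the minimum at the reactant end of the path; in this class one molecule passes through the saddle point; all at B3LYP-D3(BJ)/def2-SVP, geometries and harmonic frequencies too, as an ideal gas at 298.15 K and 1 atm. Three terms lead from the electronic barrier to the free energy of activation: zero-point energy, thermal enthalpy, and minus the temperature times the entropy, each as a change. This step has an electronic barrier of 68.8 kcal/mol; in free energy it stands at 66.4 kcal/mol: a correction of -2.4 kcal/mol. 61 steps counted for the class: a median correction of -2.4 kcal/mol, four in five between -3.4 kcal/mol and -1.4 kcal/mol; this step's correction lies inside that range. For a further step of the class: its electronic barrier less 2.4 kcal/mol, margin 1.0 kcal/mol: enough in at least four of five counted steps. On this step the rule predicts 66.4 kcal/mol, the calculation finds 66.4 kcal/mol, 0.0 kcal/mol away, inside the margin.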